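`CC(=O)[C:8]#[N+:7][O-:1].FC(F)(F)[C:9]#[C:6]C(F)(F)F`

Take the bonds to be made, C8-C9 and O1-C6, straight from the drawn reaction: `CC(=O)[C:8]#[N+:7][O-:1].FC(F)(F)[C:9]#[C:6]C(F)(F)F>>CC(=O)[c:8]1[n:7][o:1][c:6](C(F)(F)F)[c:9]1C(F)(F)F`. As drawn, from left to right, this step is a 1,3-dipolar cycloaddition of a nitrile oxide to an alkyne. What does the left-hand molecule bring? The nitrile oxide `CC(=O)[C:8]#[N+:7][O-:1]` offers a chain of three atoms: C8 is triple-bonded to N7, N7 carries a positive formal charge, and O1, bonded to N7, carries a negative one. C8 also bears an acetyl group, joined through its carbonyl carbon. And the right-hand molecule? The alkyne `FC(F)(F)[C:9]#[C:6]C(F)(F)F` has its triple bond between C9 and C6, and each of those two carbons bears a trifluoromethyl group. Its two ends are drawn alike, so the pairing that the labels give, C8 with C9 and O1 with C6, and the opposite pairing give one and the same drawn product. What stands on the right of the arrow? The product `CC(=O)[c:8]1[n:7][o:1][c:6](C(F)(F)F)[c:9]1C(F)(F)F` is a five-membered ring that runs O1, N7, C8, C9, C6 and back to O1. Does any bond break outright? None does as drawn: C8-N7 and C9-C6 are triple bonds on the left and ring bonds on the right. The formal charges on N7 and O1 have no counterpart in the product. A solvent model enters by single points alone, on the geometries optimised in the gas phase; the level is B3LYP-D3(BJ)/def2-SVP throughout, and the kind of energy is electronic; the zero of every barrier is the separated molecules. This step's barrier is 6.8 kcal/mol in the gas phase and 7.0 kcal/mol in a conductor-like polarizable continuum model of toluene; that makes a shift of +0.2 kcal/mol. In the class as counted, 285 steps, this change of medium moves the barrier by +1.1 kcal/mol in the median; +0.6 kcal/mol to +1.6 kcal/mol covers eight of ten steps; this step, itself counted, lies below that span. If a further step of this class is in question, add 1.1 kcal/mol to the value in the gas phase, and the result estimates that step's barrier in the conductor-like model of toluene; that estimate has a margin of 0.5 kcal/mol (so far does the span reach from its median); such a margin leaves the continuum model's own error aside. With this step's own numbers the rule reads 6.8 kcal/mol plus 1.1 kcal/mol, or 7.9 kcal/mol; in the conductor-like model of toluene the calculation finds 7.0 kcal/mol; the two lie 0.9 kcal/mol apart, outside the margin; had nothing been added, only 0.2 kcal/mol would lie between the two: this step is served better without the rule.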